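Look at what is drawn. In `C=C/[CH:1]=[N+:5](/C)[O-:6]` C1 carries a vinyl group and a hydrogen and is double-bonded to N5, and N5 carries a methyl group and O6. N5 bears the formal positive charge, O6 the formal negative one. In `C/[CH:9]=[CH:8]/C` C8 and C9 are joined by a double bond, each carries one methyl group and one hydrogen, and the two methyl groups stand trans across that bond.

What happens when the two molecules meet? You can read it off the scheme: `C=C/[CH:1]=[N+:5](/C)[O-:6].C/[CH:9]=[CH:8]/C>>C=C[C@@H:1]1[N:5](C)[O:6][C@H:8](C)[C@H:9]1C`. C1-C9 forms and O6-C8 forms, while C1-N5 and C9-C8 each drop to a single bond. The product holds a ring of five atoms: C1, C9, C8, O6 and N5.

Both paths make the same two bonds. Where, then, is the fork? It lies at C1: path 1 ends in `C=C[C@H:1]1[C@H:9](C)[C@@H:8](C)[O:6][N:5]1C` and path 2 ends in `C=C[C@@H:1]1[C@H:9](C)[C@@H:8](C)[O:6][N:5]1C`, and these two differ in the configuration drawn at C1. C8 and C9 are drawn alike in both.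

What would you say from the structures alone? The forecaster reasoned that path 1 would put the vinyl group trans to the methyl group on C9. It reasoned that path 2 would put those two groups cis. The forecaster expected that a cis arrangement would bring them into contact as C1-C9 tightened, and that a trans arrangement would keep them apart. The forecaster judged that the cis relation of the vinyl group to the remote methyl group on C8 would cost little on path 1. The forecaster expected that path 1 would have the lower barrier, and it guessed a size for the gap as well.

Now to the energies. What follows is electronic energy at ωB97M-V/def2-TZVP on geometries from B3LYP-D3(BJ)/def2-SVP in the gas phase, with each barrier counted from the separated molecules, wherever nothing else is named. Take the two barriers: the blind forecast that path 1 would have the lower barrier holds: the barrier in electronic energy above the separated molecules at ωB97M-V/def2-TZVP//B3LYP-D3(BJ)/def2-SVP in the gas phase on path 1, 17.2 kcal/mol, is lower than that on path 2, 19.7 kcal/mol. As for the size of the gap, the blind forecast of 1.5 kcal/mol for the gap by which path 1 would lie below the other, both barriers taken in electronic energy above the separated molecules at ωB97M-V/def2-TZVP//B3LYP-D3(BJ)/def2-SVP in the gas phase, came out 1.0 kcal/mol too small, which counts as a hit.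

Set the two paths side by side and the calculation finds that the barrier in electronic energy above the separated molecules at ωB97M-V/def2-TZVP//B3LYP-D3(BJ)/def2-SVP in the gas phase of path 2 lies 2.5 kcal/mol above that of path 1. On these barriers, path 1 is favoured over path 2, of the paths computed. What of the method that supplied the geometries? The barrier in electronic energy above the separated molecules at B3LYP-D3(BJ)/def2-SVP in the gas phase on path 1, 13.2 kcal/mol, is lower than that on path 2, 14.9 kcal/mol. And the products? The reaction energy in electronic energy between the separate, relaxed molecules of the two sides at ωB97M-V/def2-TZVP//B3LYP-D3(BJ)/def2-SVP in the gas phase on path 1, -30.7 kcal/mol, and that on path 2, -31.1 kcal/mol, are about the same.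

Now walk to the saddle points and ask how far the forming bonds have come. By bond order is meant the Wiberg bond order in the IAO basis, at B3LYP-D3(BJ)/def2-SVP. Path 1 shows 2.16 Å for C1-C9 and 2.05 Å for O6-C8 at the transition state of path 1, and C1-C9 and O6-C8 are about equally far along at the transition state of path 1. Path 2 shows 2.24 Å for C1-C9 and 2.03 Å for O6-C8 at the transition state of path 2, and O6-C8 and C1-C9 are about equally far along at the transition state of path 2. Where along the road do the two saddle points stand? The transition state is central in both paths.

What do the two structures share? The two paths are about the same in the O6-C8 distance, the mean share of their change in bond order that the two forming bonds have made and the synchronicity, all at the transition state. Where, then, do they part? C1-C9 at the transition state of path 1, 2.16 Å, is shorter than that bond at the transition state of path 2, 2.24 Å. Does the C1-C9 distance at the transition state go along with the barrier here? In this pair the lower barrier in electronic energy above the separated molecules at ωB97M-V/def2-TZVP//B3LYP-D3(BJ)/def2-SVP in the gas phase goes with the shorter C1-C9 distance at the transition state.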